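The discussion begins at the reactant end of the path, where every bond stands as drawn in `CC1(C)OC=C1c1ccccn1`. This molecule holds a four-membered ring of one oxygen and three carbons. Two methyl groups stand on one ring carbon, and a pyridine ring is attached to another through the carbon next to its nitrogen. The step as drawn is `C[C:3]1(C)[O:9][CH:1]=[C:8]1c1ccccn1>>C[C:3](C)=[C:8](c1ccccn1)[CH:1]=[O:9]`. As drawn, from left to right, this step is a four-electron ring opening of a 2H-oxete. O9 is bonded to C1 and C3, C3 carries the two methyl groups, and C1 is drawn double to C8, which carries the pyridine ring and is bonded to C3. One bond breaks as drawn: O9-C3. The ring is gone on the right-hand side, where O9-C1 rises to a double bond, C8-C3 rises to a double bond and C1-C8 drops to a single bond. That structure keeps the two methyl groups on C3 and the pyridine ring on C8, and O9 is bonded to C1 alone.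

The drawings settle which bonds change; the height of the climb and the place of the transition state they leave open, and for those the discussion turns to the calculation. Throughout, unless the sentence names something else, read every energy as electronic energy at B3LYP-D3(BJ)/def2-SVP in the gas phase and every barrier as measured from the minimum at the reactant end of the path. The bond orders are of Wiberg's kind, in the IAO basis and the charges are IAO charges.

O9-C3 is the bond to look at along the path: how long is it on the climb, and what bond order does it keep? The point at 24% of the stretch of the path in which the bonds change has an electronic energy at B3LYP-D3(BJ)/def2-SVP in the gas phase of 14.8 kcal/mol above the minimum at the reactant end of the path, with 1.80 Å for O9-C3 (bond order 0.69). At which point of the stretch has O9-C3 reached the middle of its change? O9-C3 is half changed at 55% of the stretch of the path in which the bonds change. Where does the transition state lie? The transition state comes at 65% of that stretch. How high does it stand? The climb comes out as a 22.8 kcal/mol barrier above the minimum at the reactant end of the path, in electronic energy at B3LYP-D3(BJ)/def2-SVP in the gas phase. Beside that figure stands a 27.0 kcal/mol barrier above the minimum at the reactant end of the path, in electronic energy at ωB97M-V/def2-TZVP//B3LYP-D3(BJ)/def2-SVP in the gas phase. By the measure of bond change, what kind of transition state is this? Judged by how far the bond change has come at the transition state, 64% (under 40% early, over 60% late), the transition state is late; the per cent of the stretch says where it lies on the way, which is another measure. The path runs in one stage.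

On the product side of the transition state, O9-C3 is again the bond to look at: the point at 99% of the stretch of the path in which the bonds change has an electronic energy at B3LYP-D3(BJ)/def2-SVP in the gas phase of 17.6 kcal/mol above the minimum at the reactant end of the path, with 2.40 Å for O9-C3 (bond order 0.12). From the point at 99% of that stretch the energy has 34.2 kcal/mol yet to fall to the minimum at the product end of the path. The step as drawn shows a reaction energy that comes to -16.6 kcal/mol between the minima at the two ends of the path, in electronic energy at B3LYP-D3(BJ)/def2-SVP in the gas phase.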